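Question: for the step `C[C@@H:2](O)[N@@H+:1](C)[O-:5]>>C[CH:2](O)[O:5][NH:1]C`, how high is the barrier, and what does the transition state look like?

On seeing the structures, the forecaster thought of an intramolecular shift in which a carbon would move from a nitrogen to the oxygen next to it. The drawn structures say this much: in `C[C@@H:2](O)[N@@H+:1](C)[O-:5]` the carbon C2 is bonded to the positively charged N1, and N1 is bonded to the negatively charged O5. In `C[NH:1][O:5][CH:2](C)O` the same carbon sits on O5, and neither N1 nor O5 bears a formal charge. C2-N1 breaks and C2-O5 forms. C2 also bears a hydroxyl group and a methyl group, while N1 bears a methyl group and a hydrogen.

The forecaster reasoned that the migrating carbon would have to pass through a bridged arrangement with partial bonds to both neighbours. It reasoned that positive charge would build on the carbon as its bond to nitrogen stretched, and that a lone pair of the hydroxyl oxygen could spread into it. The forecaster argued that a separated ion pair could not last in this medium, so it expected one continuous move. The forecaster judged that going from a charge-separated reactant to a neutral product should release energy, and it expected this to make the climb easier than for a plain alkyl group. For the geometry, the forecaster inferred that both partial bonds should be stretched to roughly equal lengths since the bond between nitrogen and oxygen is short, and it expected the carbon to stay slightly closer to the nitrogen. As to the position on the path, the forecaster expected a central transition state.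

Now the computed geometry, starting with the bond that forms. The optimised saddle point has C2-O5 at 2.00 Å at the transition state, against C2-O5 at 1.43 Å at the product end of the path. On this distance, the blind forecast of 2.10 Å for C2-O5 at the transition state is 0.10 Å longer than the calculated value and counts as a hit. The bond that breaks starts with C2-N1 at 1.54 Å at the reactant end of the path, and the saddle point shows C2-N1 at 1.92 Å at the transition state. The forecast of 2.00 Å for C2-N1 is 0.08 Å longer than the calculated value and counts as a hit. The motion across the saddle point carries a single imaginary frequency of 744i cm-1.

How far have the two bonds come? A word on definitions: the bond orders are of Wiberg's kind, in the IAO basis and the charges are IAO charges, at B3LYP-D3(BJ)/def2-SVP. In the calculation, C2-N1 stands at 54% of its change in bond order at the transition state, and C2-O5 stands at 28% of its change in bond order. Over both bonds, on average the two forming and breaking bonds stand at 41% of their change in bond order. Regarding the place of the saddle point along the path, the blind forecast that the transition state would be central holds: this is a central transition state.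

What remains is the height. By convention, energies are given in electronic energy at M06-2X/def2-TZVP//B3LYP-D3(BJ)/def2-SVP in the gas phase, unless something else is named, and a barrier is counted from the minimum at the reactant end of the path. The two end points are separated by a reaction energy in electronic energy between the minima at the two ends of the path at M06-2X/def2-TZVP//B3LYP-D3(BJ)/def2-SVP in the gas phase that comes to -17.6 kcal/mol. For the climb the calculation finds a barrier in electronic energy above the minimum at the reactant end of the path at M06-2X/def2-TZVP//B3LYP-D3(BJ)/def2-SVP in the gas phase that comes to 57.1 kcal/mol. As for that height, the blind forecast of 27.0 kcal/mol for the barrier in electronic energy above the minimum at the reactant end of the path at M06-2X/def2-TZVP//B3LYP-D3(BJ)/def2-SVP in the gas phase lies 30.1 kcal/mol under the calculated value.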